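Notes on this one, for later use. Bonds to make in `c1ccc([CH:6]=[N+:1]=[N-:3])cc1.c1coc([C:5]#[CH:8])c1>>c1ccc([C@@H:6]2[N:1]=[N:3][CH:8]=[C:5]2c2ccco2)cc1`: C6-C5 and N3-C8. No bond is drawn as breaking outright. The step drawn here, read from left to right, is a 1,3-dipolar cycloaddition of a diazo compound to an alkyne.

Take the diazo compound `[N-:3]=[N+:1]=[CH:6]c1ccccc1`. C6 carries the phenyl ring and one hydrogen and is bonded to N1, which is bonded to N3. That gives a chain of three atoms, with a formal plus charge on N1 and a formal minus charge on N3. The alkyne `[CH:8]#[C:5]c1ccco1` has the furan ring on C5 and one hydrogen on C8, with the triple bond between those two carbons.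

The drawing fixes the pairing: C6 goes to C5, the carbon with the furan ring, and N3 goes to C8, the carbon with the hydrogen. In `[CH:8]1=[C:5](c2ccco2)[C@H:6](c2ccccc2)[N:1]=[N:3]1` the ring runs C6, N1, N3, C8, C5 and back to C6, so it has five members. C6 still holds the phenyl ring and its hydrogen, C5 still holds the furan ring, and C8 keeps its hydrogen. In that ring C6-N1 drops to a single bond. C5-C8, triple in the alkyne, is a double bond there. Neither N1 nor N3 carries a formal charge in the ring.

What the drawing leaves open is the height of the climb, the place of the transition state on the path and the energy of the whole step.

Conventions, once: the level is B3LYP-D3(BJ)/def2-SVP in the gas phase, the energies are given in electronic energy and a barrier is counted from the complex of the two partners, unless something else is named. Also, bond orders are Wiberg bond orders in the IAO basis.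

Look at C6-C5 and N3-C8 on the climb: the point at 25% of the stretch of the path in which the bonds change has an electronic energy at B3LYP-D3(BJ)/def2-SVP in the gas phase of 17.0 kcal/mol above the complex of the two partners, with 2.39 Å for C6-C5 (bond order 0.18), 2.32 Å for N3-C8 (0.20).

Where does the transition state lie on the path? 34% of the stretch of the path in which the bonds change lies before the transition state. The two forming bonds have made 27% of their change in bond order at the transition state, on average: by that measure (under 40% early, over 60% late) it is early; where it lies on the way, in per cent of the stretch, is another measure.

And how high is it? The climb comes out as a barrier of 18.1 kcal/mol at B3LYP-D3(BJ)/def2-SVP in the gas phase, in electronic energy, above the complex of the two partners, with a barrier of 20.1 kcal/mol at ωB97M-V/def2-TZVP//B3LYP-D3(BJ)/def2-SVP in the gas phase, in electronic energy, above the complex of the two partners beside it. The path has a single stage.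

Then C6-C5 and N3-C8 again: the point at 99% of the stretch of the path in which the bonds change has an electronic energy at B3LYP-D3(BJ)/def2-SVP in the gas phase of 34.9 kcal/mol below the complex of the two partners, with 1.57 Å for C6-C5 (bond order 0.95), 1.50 Å for N3-C8 (1.06).

The path goes on beyond the point at 99% of that stretch: the energy there is still 9.7 kcal/mol above the minimum at the product end of the path. For the whole step the calculation finds a reaction energy of -44.6 kcal/mol at B3LYP-D3(BJ)/def2-SVP in the gas phase, in electronic energy, between the minima at the two ends of the path.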